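`CC(C)[C:8]#[N+:9][O-:4].C[C:5](C(F)(F)F)=[CH2:1]`

Two bonds have to form in this reaction: C8-C5 and O4-C1. In the same step, C8-N9 drops to a double bond and C5-C1 drops to a single bond, while no bond breaks as drawn. One reactant stays the same in all nine members, `CC(C)[C:8]#[N+:9][O-:4]`: a chain of C8, N9 and O4, with a triple bond between C8 and N9 and an isopropyl group on C8. The other reactant is an alkene, here `C[C:5](C(F)(F)F)=[CH2:1]`, whose methylene end is C1 and whose inner carbon C5 carries a methyl group and the group that varies. C8 joins C5 and O4 joins C1, as the whole reaction of the trifluoromethyl member displays: `CC(C)[C:8]#[N+:9][O-:4].C[C:5](C(F)(F)F)=[CH2:1]>>CC(C)[C:8]1=[N:9][O:4][CH2:1][C@:5]1(C)C(F)(F)F`. The product `CC(C)[C:8]1=[N:9][O:4][CH2:1][C@:5]1(C)C(F)(F)F` has a ring of five atoms, made up of C8, N9, O4, C1 and C5. At the transition state of every member, the reacting atoms likewise form a ring of five atoms.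

The variation sits directly on a reacting atom, C5, which ends up as a ring carbon next to C8. Sorting by the atom that binds to C5 divides the varied partners into groups. Three bind through carbon: the trifluoromethyl partner, the hydroxymethyl partner `[CH2:1]=[C:5](C)CO` and the formyl partner `[CH2:1]=[C:5](C)C=O`. Three bind through a halogen: the bromo partner `[CH2:1]=[C:5](C)Br`, the fluoro partner `[CH2:1]=[C:5](C)F` and the chloro partner `[CH2:1]=[C:5](C)Cl`. The methylthio partner `[CH2:1]=[C:5](C)SC` binds through sulfur, the methoxy partner `[CH2:1]=[C:5](C)OC` through oxygen and the nitro partner `[CH2:1]=[C:5](C)[N+](=O)[O-]` through nitrogen. A second division cuts across the first: in the formyl and nitro partners, the atom bound to C5 also carries a double bond to oxygen. How high is the barrier for each group on C5, and which other quantity changes along with it?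

Energies are given in electronic energy at ωB97M-V/def2-TZVP//B3LYP-D3(BJ)/def2-SVP in the gas phase, unless something else is named, and a barrier is counted from the separated molecules. Across the nine members the calculation gives a range of 10.0 kcal/mol between the lowest and the highest value of the barrier in electronic energy above the separated molecules at ωB97M-V/def2-TZVP//B3LYP-D3(BJ)/def2-SVP in the gas phase in the series. The lowest barriers in electronic energy above the separated molecules at ωB97M-V/def2-TZVP//B3LYP-D3(BJ)/def2-SVP in the gas phase in the series are about the same: 10.4 kcal/mol for the formyl member and 10.4 kcal/mol for the nitro member. The highest barrier in electronic energy above the separated molecules at ωB97M-V/def2-TZVP//B3LYP-D3(BJ)/def2-SVP in the gas phase in the series is 20.4 kcal/mol, for the methoxy member. Among the remaining groups bound through carbon, the barrier in electronic energy above the separated molecules at ωB97M-V/def2-TZVP//B3LYP-D3(BJ)/def2-SVP in the gas phase for the hydroxymethyl member, 15.9 kcal/mol, is higher than that for the trifluoromethyl member, 13.6 kcal/mol. Setting a halogen beside sulfur on C5, the barrier in electronic energy above the separated molecules at ωB97M-V/def2-TZVP//B3LYP-D3(BJ)/def2-SVP in the gas phase for the methylthio member, 17.3 kcal/mol, is higher than that for the bromo member, 16.1 kcal/mol. Within the halogens, the barrier in electronic energy above the separated molecules at ωB97M-V/def2-TZVP//B3LYP-D3(BJ)/def2-SVP in the gas phase for the chloro member, 17.0 kcal/mol, is lower than that for the fluoro member, 19.1 kcal/mol.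

The energy of the whole reaction is the next quantity to examine. With oxygen bound to C5, the calculation arrives at a reaction energy of -41.9 kcal/mol in electronic energy between the separate, relaxed molecules of the two sides at ωB97M-V/def2-TZVP//B3LYP-D3(BJ)/def2-SVP in the gas phase for the methoxy member. Beside that stands a reaction energy of -42.4 kcal/mol in electronic energy between the separate, relaxed molecules of the two sides at ωB97M-V/def2-TZVP//B3LYP-D3(BJ)/def2-SVP in the gas phase for the formyl member. A halogen on C5 provides a further entry, a reaction energy of -47.3 kcal/mol in electronic energy between the separate, relaxed molecules of the two sides at ωB97M-V/def2-TZVP//B3LYP-D3(BJ)/def2-SVP in the gas phase for the bromo member. Does the reaction energy go along with the barrier here?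

Among the nine members, in eleven of the nineteen pairs that differ in both, the lower barrier in electronic energy above the separated molecules at ωB97M-V/def2-TZVP//B3LYP-D3(BJ)/def2-SVP in the gas phase goes with the lower reaction energy between the separate, relaxed molecules of the two sides, in the other eight with the higher: the two do not go one way together; in thirteen further pairs the barrier differs though the reaction energy does not.

By bond order is meant the Wiberg bond order in the IAO basis, at B3LYP-D3(BJ)/def2-SVP. How far have C8-C5 and O4-C1 come at the saddle point? The transition state is early in all nine members. In the formyl partner, with its double bond to oxygen next to C5, C8-C5 has made 28% of its change in bond order at the transition state of the formyl member, and O4-C1 has made 34% of its change in bond order. The nitro group, bound through nitrogen, gives its own pair: C8-C5 has made 28% of its change in bond order at the transition state of the nitro member, and O4-C1 has made 34% of its change in bond order. The group bound through oxygen gives another: C8-C5 has made 35% of its change in bond order at the transition state of the methoxy member, and O4-C1 has made 30% of its change in bond order. Among the halogens, the two forming bonds have made 31% of their change in bond order on average at the transition state of the fluoro member, and the two forming bonds have made 30% of their change in bond order on average at the transition state of the chloro member.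

How evenly do the two bonds change in each member? For the groups bound through oxygen or nitrogen and for the formyl group, the calculation gives a synchronicity of 0.91 at the transition state of the methoxy member, a synchronicity of 0.91 at the transition state of the nitro member and a synchronicity of 0.91 at the transition state of the formyl member. The halogens supply a synchronicity of 0.91 at the transition state of the fluoro member, a synchronicity of 0.95 at the transition state of the bromo member and a synchronicity of 0.94 at the transition state of the chloro member. Sulfur on C5 and the hydroxyl-bearing carbon group supply a synchronicity of 0.93 at the transition state of the methylthio member and a synchronicity of 0.92 at the transition state of the hydroxymethyl member. The carbon group with three fluorine atoms remains, with a synchronicity of 0.99 at the transition state of the trifluoromethyl member, and C8-C5 and O4-C1 are about equally far along at the transition state of the trifluoromethyl member.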